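`COC(=O)[C:8]1=[C:9](COC(C)=O)[N:4](C)[C:3](=[O:6])[C:7]1=[O:10]`

The bonds to break are N4-C3 and C3-C7, and the drawing asks for none to be made between atoms that start apart: `COC(=O)[C:8]1=[C:9](COC(C)=O)[N:4](C)[C:3](=[O:6])[C:7]1=[O:10]>>COC(=O)[C:8](/[C:9](COC(C)=O)=[N:4]/C)=[C:7]=[O:10].[C-:3]#[O+:6]`. As drawn, from left to right, this step is a loss of carbon monoxide from a pyrrole-2,3-dione to an imidoylketene.

The starting material, `COC(=O)[C:8]1=[C:9](COC(C)=O)[N:4](C)[C:3](=[O:6])[C:7]1=[O:10]`, is built on a five-membered ring of N4, C3, C7, C8 and C9. N4 carries a methyl group and sits between C3 and C9. C3 is an amide carbonyl carbon holding O6, and its ring neighbour C7 is a ketone carbon holding O10, so two carbonyl groups stand side by side in the ring. The ring double bond runs between C8 and C9. C8 carries the methyl ester group. C9 carries a methylene group tied through oxygen to an acetyl group, an acetoxymethyl arm.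

With N4-C3 and C3-C7 broken, C3 leaves the ring with O6 as carbon monoxide, `[C-:3]#[O+:6]`, and C3-O6 rises to a triple bond. What remains is the open chain `C/[N:4]=[C:9](\COC(C)=O)[C:8](=[C:7]=[O:10])C(=O)OC`. N4-C9 rises to a double bond, giving an imine with the methyl group on its nitrogen. C8-C9 drops to a single bond. C7-C8 rises to a double bond, giving a ketene: C7 is its middle carbon, with O10 on one side and C8 on the other, and C8 bears the methyl ester group and the imine carbon C9.

The geometries come from B3LYP-D3(BJ)/def2-SVP; the barriers, electronic energies in the gas phase, count from the reactant at its lowest located minimum. From B3LYP-D3(BJ)/def2-SVP to ωB97M-V/def2-TZVP this step's barrier goes from 45.2 kcal/mol to 41.4 kcal/mol: by -3.8 kcal/mol. In its class, 218 steps computed alike, the same change comes to -2.7 kcal/mol in the median and to between -3.5 kcal/mol and -1.5 kcal/mol in eight of ten: this step lies under the lower end of that span. For a next step computed alike expect the barrier at ωB97M-V/def2-TZVP within 1.2 kcal/mol of its barrier at B3LYP-D3(BJ)/def2-SVP plus the class's median: of the steps counted, eight of ten or more bear that out. With nothing added this step's barrier at B3LYP-D3(BJ)/def2-SVP lies 3.8 kcal/mol from the one at ωB97M-V/def2-TZVP; the class's median brings it to 42.5 kcal/mol, which is 1.1 kcal/mol off: within the allowance; that allowance is the span's longer side from the median: a step can lie beyond the end nearer the median and within the allowance. The 218 steps counted include this step.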